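`CC[CH2:6]/[C:10](C(F)(F)F)=[CH:9]\[CH:11]=[CH:1]/[CH:7]=[CH2:8]`

C6 carries an ethyl group and the hydrogen H6, and it is joined to C10, which bears the trifluoromethyl group. C10 is doubly bonded to C9, C11 to C1 and C7 to C8, with single bonds linking C9 to C11 and C1 to C7, and the chain stops at C8, a methylene end. The step as drawn is `CC[CH2:6]/[C:10](C(F)(F)F)=[CH:9]\[CH:11]=[CH:1]/[CH:7]=[CH2:8]>>CC\[CH:6]=[C:10](C(F)(F)F)/[CH:9]=[CH:11]\[CH:1]=[CH:7]/[CH3:8]`. The step drawn here, read from left to right, is a [1,7]-sigmatropic hydrogen shift. H6-C8 forms and H6-C6 breaks. C6-C10, C9-C11 and C1-C7 each rise to a double bond, while C10-C9, C11-C1 and C7-C8 each drop to a single bond.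

From these structures the forecaster reasoned that the trifluoromethyl group would make the hydrogen on C6 somewhat more acidic and so help the transfer slightly. The ethyl group was thought to stabilise the developing double bond between C6 and C10. A barrier somewhat below that of the unsubstituted shift should result. The forecaster reasoned that added alkene substitution at both ends would lower the energy of the product, though it was mistaken about the C6 end, where the alkene is trisubstituted both before and after the shift. It expected the cis arrangements in the product to take back part of that gain, so the step should be mildly exothermic.

How high, then, is the barrier? For this question, what follows is electronic energy at ωB97M-V/def2-TZVP on geometries from B3LYP-D3(BJ)/def2-SVP in the gas phase wherever nothing else is named, with each barrier counted from the reactant at its lowest located minimum. The calculation assigns the shift a barrier in electronic energy above the reactant at its lowest located minimum at ωB97M-V/def2-TZVP//B3LYP-D3(BJ)/def2-SVP in the gas phase that comes to 28.4 kcal/mol. The blind forecast of 24.0 kcal/mol for the barrier in electronic energy above the reactant at its lowest located minimum at ωB97M-V/def2-TZVP//B3LYP-D3(BJ)/def2-SVP in the gas phase came out 4.4 kcal/mol too low.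

That figure is a bare electronic one. Zero-point energy is the vibrational energy that a molecule keeps even in its lowest vibrational state. With this term, the step has a barrier in electronic energy with zero-point energy above the reactant at its lowest located minimum at ωB97M-V/def2-TZVP//B3LYP-D3(BJ)/def2-SVP in the gas phase that comes to 25.7 kcal/mol. The next kind gives a barrier in enthalpy above the reactant at its lowest located minimum at ωB97M-V/def2-TZVP//B3LYP-D3(BJ)/def2-SVP in the gas phase that comes to 24.8 kcal/mol. The harmonic treatment then yields a barrier in free energy (harmonic, 1 M) above the reactant at its lowest located minimum at ωB97M-V/def2-TZVP//B3LYP-D3(BJ)/def2-SVP in the gas phase that comes to 27.2 kcal/mol. Treating the low modes separately leads to a barrier in free energy (low modes after Grimme, 1 M) above the reactant at its lowest located minimum at ωB97M-V/def2-TZVP//B3LYP-D3(BJ)/def2-SVP in the gas phase that comes to 26.9 kcal/mol.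

The method can be varied as well, on unchanged structures. Keeping the structures of the saddle point and of the minima on both sides as B3LYP-D3(BJ)/def2-SVP gave them, the barrier in electronic energy above the reactant at its lowest located minimum in the gas phase is 22.8 kcal/mol at B3LYP-D3(BJ)/def2-SVP, 28.2 kcal/mol at B3LYP/6-31G(d), 24.9 kcal/mol at B3LYP-D3(BJ)/def2-TZVP, 25.9 kcal/mol at ωB97X-D/6-311+G(d,p) and 28.4 kcal/mol at ωB97M-V/def2-TZVP.

Continuum surroundings come last. Going from the gas phase to the SMD (solvation model based on density) continuum model of acetonitrile at B3LYP-D3(BJ)/def2-SVP, in electronic energy, moves the barrier, counted from the reactant at its lowest located minimum, by 0.5 kcal/mol, which counts as about the same.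

Where does the step lead? The path ends with a reaction energy in electronic energy between the minima at the two ends of the path at ωB97M-V/def2-TZVP//B3LYP-D3(BJ)/def2-SVP in the gas phase that comes to -4.4 kcal/mol. The two sides also have a reaction energy in electronic energy between the separate, relaxed molecules of the two sides at ωB97M-V/def2-TZVP//B3LYP-D3(BJ)/def2-SVP in the gas phase that comes to 0.4 kcal/mol. The blind forecast of -3.0 kcal/mol for the reaction energy in electronic energy between the separate, relaxed molecules of the two sides at ωB97M-V/def2-TZVP//B3LYP-D3(BJ)/def2-SVP in the gas phase came out 3.4 kcal/mol too low.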